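Which groups sit on or next to the reacting atoms of `C/[N:8]=[C:7](\c1cccnc1)[N-:5][N+:1]#[C:9]c1ccccc1>>C[n:8]1[c:7](-c2cccnc2)[n:5][n:1][c:9]1-c1ccccc1`? As drawn, from left to right, this step is a ring closure of an N-imidoyl nitrile imine to a 4H-1,2,4-triazole.

N8 carries a methyl group and is double-bonded to C7. C7 carries a pyridine ring, joined through the ring carbon next but one to the ring nitrogen, and has N5 as its third neighbour. C9 carries an unsubstituted phenyl ring and has N1 as its other neighbour.

Where do the formal charges lie in the reactant? N5 bears the negative charge and N1 the positive one. These two nitrogens are bonded to each other, neither carries a substituent, and N1 is triple-bonded to C9. The reacting atoms therefore make up an open chain that runs C9, N1, N5, C7, N8.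

Which bond is new? C9-N8 forms between the two ends of that chain, so a five-membered ring closes.

What becomes of the bonds inside the chain? In a localized drawing of the product ring, C7-N8 drops to a single bond and N5-C7 rises to a double bond. C9-N1 is triple in the reactant and double in that drawing.

What does each nitrogen bear in the product? N8 has three single bonds: to its methyl group, to C7 and to C9. N5 and N1 are neighbouring ring nitrogens with no formal charge.

The geometries come from B3LYP-D3(BJ)/def2-SVP; the barriers, electronic energies in the gas phase, count from the reactant at its lowest located minimum. This step's barrier reads 5.9 kcal/mol at B3LYP/def2-SVP and 4.4 kcal/mol at B3LYP-D3(BJ)/def2-SVP, a move by -1.5 kcal/mol. The 65 steps of its class computed alike show -1.5 kcal/mol in the median for that change, eight of ten between -1.7 kcal/mol and -1.1 kcal/mol: this step lies inside that span. What carries over to a next step computed alike is the barrier at B3LYP/def2-SVP plus the class's median, with an allowance of 0.4 kcal/mol, as an estimate of the barrier at B3LYP-D3(BJ)/def2-SVP: eight of ten or more of the counted steps lay inside. The bare distance between this step's two barriers is 1.5 kcal/mol; the class's median added gives a sum of 4.4 kcal/mol, 0.0 kcal/mol away: within the allowance. None of the 65 steps counted is this step.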